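I begin with the drawing: `NC(=O)[CH:1]=[CH2:4].COc1ccc([C:2](=[O:8])[O:7][OH:3])cc1>>NC(=O)[C@H:1]1[CH2:4][O:3]1.COc1ccc([C:2]([OH:8])=[O:7])cc1`. C1 carries the amide group, and C4 is the methylene end of the double bond. In the other molecule, O3 carries H3 and is tied to O7. O7 sits on C2, and C2 holds the doubly bound O8 and a benzene ring with a methoxy group at the opposite ring position.

Now I go through the changes. O3-O7 breaks. C4-O3 forms and C1-O3 forms, so a three-membered ring of C1, C4 and O3 closes. O3-H3 breaks and H3-O8 forms, so H3 ends up on O8. C4-C1 drops to a single bond. O7-C2 rises to a double bond, and C2-O8 drops to a single bond. That makes three bonds that form and two that break.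

The step drawn here, read from left to right, is an epoxidation of an alkene by a peracid (the Prilezhaev reaction).

The saddle point and the minima on both sides were optimised at B3LYP-D3(BJ)/def2-SVP, in the gas phase. At the saddle point, the amide carbonyl group is s-trans to the reacting double bond. I now have three questions. How high is the barrier at each level? What reaction energy does each level give? How far does each barrier lie from the one at the geometry's own level?

Unless the sentence names something else, read every energy as electronic energy at B3LYP-D3(BJ)/def2-SVP in the gas phase and every barrier as measured from the separated molecules. My starting figure for this step is a barrier of 13.9 kcal/mol in electronic energy above the separated molecules at B3LYP-D3(BJ)/def2-SVP in the gas phase. I keep the optimised structures and take a single point with a second level, which gives a barrier of 16.0 kcal/mol in electronic energy above the separated molecules at B3LYP/6-31G(d)//B3LYP-D3(BJ)/def2-SVP in the gas phase. A single point with a different functional and basis set gives a barrier of 25.7 kcal/mol in electronic energy above the separated molecules at ωB97M-V/def2-TZVP//B3LYP-D3(BJ)/def2-SVP in the gas phase.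

Now I turn to the two sides of the step. The geometry's own level gives a reaction energy that comes to -48.5 kcal/mol in electronic energy between the separate, relaxed molecules of the two sides at B3LYP-D3(BJ)/def2-SVP in the gas phase. The second level gives a reaction energy that comes to -47.0 kcal/mol in electronic energy between the separate, relaxed molecules of the two sides at B3LYP/6-31G(d)//B3LYP-D3(BJ)/def2-SVP in the gas phase. The third gives a reaction energy that comes to -50.5 kcal/mol in electronic energy between the separate, relaxed molecules of the two sides at ωB97M-V/def2-TZVP//B3LYP-D3(BJ)/def2-SVP in the gas phase.

Next I set the barriers side by side, one level at a time. With B3LYP-D3(BJ)/def2-SVP as the reference, B3LYP/6-31G(d)//B3LYP-D3(BJ)/def2-SVP gives a barrier, counted from the separated molecules, that is 2.1 kcal/mol higher, in electronic energy in the gas phase. I do the same for the remaining level. With B3LYP-D3(BJ)/def2-SVP as the reference, ωB97M-V/def2-TZVP//B3LYP-D3(BJ)/def2-SVP gives a barrier, counted from the separated molecules, that is 11.8 kcal/mol higher, in electronic energy in the gas phase.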